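The oxazol-2-yl member: `[CH:6]#[N+:9][NH-:3].c1coc([C:5]#[CH:1])n1>>c1coc(-[c:5]2[cH:6][n:9][nH:3][cH:1]2)n1`. The 4-acetylphenyl member: `[CH:6]#[N+:9][NH-:3].CC(=O)c1ccc([C:5]#[CH:1])cc1>>CC(=O)c1ccc(-[c:5]2[cH:6][n:9][nH:3][cH:1]2)cc1`. The two reactions shown share their class: either one, taken from left to right as drawn, is a 1,3-dipolar cycloaddition of a nitrile imine to an alkyne.

The single change: the group on C5 is oxazol-2-yl in the oxazol-2-yl member and 4-acetylphenyl in the 4-acetylphenyl member. Left-hand side, both members: the nitrile imine `[CH:6]#[N+:9][NH-:3]`, with C6 triple-bonded to N9, a positive formal charge on N9 and a negative one on N3, plus a terminal alkyne, `c1coc([C:5]#[CH:1])n1` or `CC(=O)c1ccc([C:5]#[CH:1])cc1`, whose triple bond is C5-C1. Right-hand side: one molecule, `c1coc(-[c:5]2[cH:6][n:9][nH:3][cH:1]2)n1` or `CC(=O)c1ccc(-[c:5]2[cH:6][n:9][nH:3][cH:1]2)cc1`, built on a five-membered ring running C5, C6, N9, N3, C1. Two bonds are new, the same in both members: C6-C5 and N3-C1. Nothing is broken outright. C5-C1 and C6-N9 are triple on the left and double in a Kekulé drawing of the ring on the right, and the formal charges are gone. The group sits on C5 itself on both sides, directly on an atom whose bonds change. On the left C5 is the inner alkyne carbon; on the right it is the ring atom between C6 and C1. The oxazole ring attaches through its carbon between oxygen and nitrogen; the phenyl ring's acetyl stands on the opposite ring carbon, further off.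

The same structures, those optimised at B3LYP-D3(BJ)/def2-SVP, are used at both levels; the four reaction energies are electronic energies, computed for the gas phase; which member has the lower, that is the more negative, reaction energy is said only for differences above 1.0 kcal/mol; for both members the reaction energy is taken between the separate, relaxed molecules of the two sides, right-hand side less left-hand side. Taken at M06-2X/def2-TZVP, the reaction energy is -114.0 kcal/mol in the oxazol-2-yl member's case and -107.9 kcal/mol in the 4-acetylphenyl member's; the two differ by 6.1 kcal/mol, with the oxazol-2-yl member the lower. At ωB97M-V/def2-TZVP the oxazol-2-yl member shows a reaction energy of -117.0 kcal/mol, the 4-acetylphenyl member one of -111.0 kcal/mol: a difference of 6.0 kcal/mol, and the oxazol-2-yl member lies lower. Run the 4-acetylphenyl member's reaction forwards and the oxazol-2-yl member's backwards, on paper: the energy of that exchange is the 4-acetylphenyl member's reaction energy less the oxazol-2-yl member's. The shifts from M06-2X/def2-TZVP to ωB97M-V/def2-TZVP are -3.0 kcal/mol (the oxazol-2-yl member) and -3.1 kcal/mol (the 4-acetylphenyl member); the difference reads +6.1 kcal/mol at M06-2X/def2-TZVP and +6.0 kcal/mol at ωB97M-V/def2-TZVP and so changes by 0.1 kcal/mol. The count for this class covers 190 pairs built from 199 reactions: signs aside, the median is 4.2 kcal/mol for a reaction energy's shift and 0.3 kcal/mol for a difference's change, and 0.6 kcal/mol bounds the change in eight pairs out of ten; 137 pairs can be ranked at M06-2X/def2-TZVP, and at ωB97M-V/def2-TZVP the ranking is unchanged in 130, reversed in none and lost, as too close, in 7; the pairs counted for the class include this pair. For a pair of the class that was not counted, the difference at M06-2X/def2-TZVP serves as the estimate at ωB97M-V/def2-TZVP, to within 0.6 kcal/mol eight times out of ten; the lower member stays the lower in 130 of 137 pairs that can be ranked; a difference changes by 0.3 kcal/mol in the median, a reaction energy on its own shifts by 4.2 kcal/mol: at least twice as much; the 0.6 kcal/mol reflects how the differences scatter, not how accurate either level is. The rule, applied to this pair, misses by 0.1 kcal/mol, within the 0.6 kcal/mol allowed; the oxazol-2-yl member stays the lower member, at M06-2X/def2-TZVP and at ωB97M-V/def2-TZVP.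

How often such an estimate holds was counted on some computed cases of the class; for further cases it may hold less often.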